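`O=[S@:4]1[CH2:3][CH:8]=[CH:5][C@H:6](c2ccc(Br)cc2)[O:1]1`

Every member of this series carries an aryl group on C6, the ring carbon that also holds O1, and a methylene group at C3, bonded to S4. The ring is drawn with six atoms, in the sequence O1, S4, C3, C8, C5, C6, and S4 carries one further oxygen outside the ring. C5 and C8 share the ring's double bond, and C5 is the neighbour of C6. Written out for the 4-bromophenyl member, the step is `O=[S@:4]1[CH2:3][CH:8]=[CH:5][C@H:6](c2ccc(Br)cc2)[O:1]1>>O=[S:4]=[O:1].Brc1ccc(/[CH:6]=[CH:5]/[CH:8]=[CH2:3])cc1`. Two bonds break, C3-S4 and C6-O1, and the one ring gives two molecules, sulfur dioxide and an aryl-substituted butadiene. C3-C8 and C5-C6 rise to double bonds, C8-C5 drops to a single bond, and O1-S4 rises to a double bond. In every member the reacting atoms form a ring of six atoms at the transition state.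

What differs from member to member lies outside that ring: the substituent on the aryl group attached to C6. Three members carry it para to the bond to C6. In the 4-bromophenyl member `O=[S@]1CC=C[C@H](c2ccc(Br)cc2)O1` a bromine atom sits directly on the aryl ring, while the 4-acetylphenyl member `CC(=O)c1ccc([C@H]2C=CC[S@](=O)O2)cc1` and the 4-(methoxycarbonyl)phenyl member `COC(=O)c1ccc([C@@H]2C=CC[S@@](=O)O2)cc1` each join the aryl ring through a carbonyl carbon. Two members carry the substituent meta to that bond. The 3-nitrophenyl member `O=[N+]([O-])c1cccc([C@H]2C=CC[S@](=O)O2)c1` has a nitro group, drawn with formal charges on nitrogen and on one oxygen, and the 3-methoxyphenyl member `COc1cccc([C@@H]2C=CC[S@@](=O)O2)c1` has a methoxy group, joined to the aryl ring through oxygen. No member alters an atom of the reacting ring itself.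

How far can a group on the aryl ring move the barrier? The forecaster reasoned that C6-O1 would set the difficulty of the step. The forecaster pictured oxygen taking electron density with it as that bond stretched. The forecaster expected that C6 would then develop partial positive, partly radical character for the aryl ring to carry. The forecaster argued that groups pulling electron density from the ring would raise the barrier, and that a stronger pull would raise it further. From these structures one would expect the lowest barrier for the 3-methoxyphenyl member, with its ring left close to neutral. The 4-bromophenyl member should stand just above it with only a mild pull by induction. The forecaster judged that the acetyl group would pull somewhat harder than the ester group, and that the 4-(methoxycarbonyl)phenyl member would therefore come before the 4-acetylphenyl member. The forecaster expected that the nitro group would drain the ring most and give the 3-nitrophenyl member the highest barrier.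

What follows is electronic energy at ωB97M-V/def2-TZVP on geometries from B3LYP-D3(BJ)/def2-SVP in the gas phase wherever nothing else is named, with each barrier counted from the reactant at its lowest located minimum. Across the five members, the blind forecast that the barriers would rise in the order the 3-methoxyphenyl member, the 4-bromophenyl member, the 4-(methoxycarbonyl)phenyl member, the 4-acetylphenyl member and the 3-nitrophenyl member stays open: the calculation does not settle it: in rising order of the barrier in electronic energy above the reactant at its lowest located minimum at ωB97M-V/def2-TZVP//B3LYP-D3(BJ)/def2-SVP in the gas phase: the 3-methoxyphenyl member, 20.7 kcal/mol, and the 4-bromophenyl member, 21.1 kcal/mol, and the 4-(methoxycarbonyl)phenyl member, 21.3 kcal/mol, and the 4-acetylphenyl member, 21.3 kcal/mol, and the 3-nitrophenyl member, 21.7 kcal/mol, about the same. Those values span a range of 1.1 kcal/mol between the lowest and the highest value of the barrier in electronic energy above the reactant at its lowest located minimum at ωB97M-V/def2-TZVP//B3LYP-D3(BJ)/def2-SVP in the gas phase in the series. A second set of barriers includes a 15.0 kcal/mol barrier in electronic energy above the reactant at its lowest located minimum at B3LYP-D3(BJ)/def2-SVP in the gas phase for the 3-methoxyphenyl member, a 15.5 kcal/mol barrier in electronic energy above the reactant at its lowest located minimum at B3LYP-D3(BJ)/def2-SVP in the gas phase for the 4-bromophenyl member and a 15.6 kcal/mol barrier in electronic energy above the reactant at its lowest located minimum at B3LYP-D3(BJ)/def2-SVP in the gas phase for the 4-acetylphenyl member. The same set holds a 15.7 kcal/mol barrier in electronic energy above the reactant at its lowest located minimum at B3LYP-D3(BJ)/def2-SVP in the gas phase for the 4-(methoxycarbonyl)phenyl member and a 15.9 kcal/mol barrier in electronic energy above the reactant at its lowest located minimum at B3LYP-D3(BJ)/def2-SVP in the gas phase for the 3-nitrophenyl member. That second set spans a range of 0.9 kcal/mol between the lowest and the highest value of the barrier in electronic energy above the reactant at its lowest located minimum at B3LYP-D3(BJ)/def2-SVP in the gas phase in the series.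

Does the energy of the whole fragmentation change from member to member? In rising order of the reaction energy in electronic energy between the separate, relaxed molecules of the two sides at ωB97M-V/def2-TZVP//B3LYP-D3(BJ)/def2-SVP in the gas phase: the 4-(methoxycarbonyl)phenyl member, 5.9 kcal/mol, and the 4-acetylphenyl member, 5.9 kcal/mol, and the 3-nitrophenyl member, 6.1 kcal/mol, and the 4-bromophenyl member, 6.2 kcal/mol, and the 3-methoxyphenyl member, 6.5 kcal/mol, about the same.

Next come the two breaking bonds, and by bond order is meant the Wiberg bond order in the IAO basis, at B3LYP-D3(BJ)/def2-SVP. The transition state is central in all five members. The optimised saddle point of one member has C3-S4 at 2.17 Å and C6-O1 at 1.97 Å at the transition state of the 3-methoxyphenyl member. C3-S4 stands at 42% of its change in bond order, and C6-O1 stands at 58% of its change in bond order. C6-O1 is further along than C3-S4 at the transition state of the 3-methoxyphenyl member. A second saddle point has C3-S4 at 2.17 Å and C6-O1 at 1.97 Å at the transition state of the 4-bromophenyl member. C3-S4 stands at 43% of its change in bond order, and C6-O1 stands at 58% of its change in bond order. At the transition state of the 4-bromophenyl member, C6-O1 is further along than C3-S4. A third has C3-S4 at 2.18 Å and C6-O1 at 1.97 Å at the transition state of the 4-acetylphenyl member. C3-S4 stands at 43% of its change in bond order, and C6-O1 stands at 58% of its change in bond order. At the transition state of the 4-acetylphenyl member, C6-O1 is further along than C3-S4. Another saddle point has C3-S4 at 2.18 Å and C6-O1 at 1.97 Å at the transition state of the 4-(methoxycarbonyl)phenyl member. C3-S4 stands at 44% of its change in bond order, and C6-O1 stands at 59% of its change in bond order. The remaining one has C3-S4 at 2.19 Å and C6-O1 at 1.96 Å at the transition state of the 3-nitrophenyl member. C3-S4 stands at 43% of its change in bond order, and C6-O1 stands at 57% of its change in bond order.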